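Bonds to make and break in `C/[C:8](O[C:3](=O)[CH:1]=O)=[CH:4]/O>>C[C:8]1([CH:4](O)[CH:1]=O)O[C:3]1=O`: C3-C8 and C1-C4 form, C3-C1 breaks, and C8-C4 drops to a single bond. The steps of its class are taken from two public data sets and computed anew: those in which the same pattern of bonds between the same elements forms, breaks and changes in order.

Reactant, as drawn: one open-chain molecule, an ester of glyoxylic acid, with no ring anywhere. C3 is the ester carbonyl carbon. It carries a doubly bonded oxygen, the single-bonded ester oxygen that links it to C8, and C1. C1 is an aldehyde carbon, with its own doubly bonded oxygen and one hydrogen. On the far side of the ester oxygen stands the carbon-carbon double bond C8-C4. C8 carries the methyl group and the ester oxygen. C4 carries a hydroxyl group and one hydrogen. Three atoms stand between C1 and C4 in the chain: C3, the ester oxygen and C8.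

One molecule goes in and one comes out, with the same atoms. Both new bonds join carbon to carbon. The ester oxygen keeps its two bonds, to C3 and to C8, and every hydrogen stays on its atom. The methyl group, the hydroxyl group and the two doubly bonded oxygens also stay where they are. At the saddle point the reacting atoms C1, C3, C4 and C8 form a ring of four atoms.

New in the product is a three-membered lactone ring of C8, the ester oxygen and C3, closed by C3-C8, with C3 still a carbonyl carbon. C8 now bears the methyl group, the ring oxygen, C3 and C4. C4 now bears the hydroxyl group, one hydrogen, C8 and C1, and C1 remains an aldehyde carbon.

Counted from the minimum at the reactant end of the path: electronic energies, gas phase, geometries from B3LYP-D3(BJ)/def2-SVP throughout. 88.2 kcal/mol at M06-2X/def2-TZVP, 86.4 kcal/mol at ωB97M-V/def2-TZVP: this step's barrier moves by -1.8 kcal/mol between the two. Over 256 steps of the class, computed alike, that change has a median of +0.8 kcal/mol; its middle eight tenths run from -0.4 kcal/mol to +2.1 kcal/mol: this step lies under the lower end of that span. A next step of this class computed alike: its barrier at M06-2X/def2-TZVP plus the class's median, give or take 1.3 kcal/mol, is what to expect at ωB97M-V/def2-TZVP: it held in eight of ten or more of these steps. On this step itself 88.2 kcal/mol with the median added gives 89.0 kcal/mol, 2.6 kcal/mol from the 86.4 kcal/mol at ωB97M-V/def2-TZVP: outside that allowance; taken as it is, the barrier at M06-2X/def2-TZVP misses that at ωB97M-V/def2-TZVP by 1.8 kcal/mol; this step is itself among the 256 steps counted.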